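What has to happen, bond by bond, in `O=[C:1]=[C:3](F)F.CC(C)(C)[C:6]#[CH:2]>>CC(C)(C)[C:6]1=[CH:2][C:3](F)(F)[C:1]1=O`?

Two bonds have to be made. C3-C2 forms between the fluorinated carbon of one molecule and the hydrogen-bearing alkyne carbon of the other. C1-C6 forms between the carbon that carries the oxygen and the alkyne carbon that carries the tert-butyl group. Two existing bonds give up part of their drawn order, and neither comes apart. C3-C1, a double bond on the left, drops to a single bond. C6-C2, a triple bond on the left, is a double bond on the right.

The step drawn here, read from left to right, is a [2+2] cycloaddition of a ketene with an alkyne to a cyclobutenone.

Take the left side one molecule at a time. `O=[C:1]=[C:3](F)F` is difluoroketene: C1 has two double bonds, and both fluorines sit on C3. `[CH:2]#[C:6]C(C)(C)C` is tert-butylacetylene, a terminal alkyne, with its one hydrogen on C2 and its tert-butyl group on C6. The right side is a single molecule, `CC(C)(C)C1=CC(F)(F)C1=O`, with a ring of four carbon atoms. That ring holds one carbonyl group and one carbon-carbon double bond. The hydrogen and the tert-butyl group stand on the two ends of the ring double bond, and the two fluorines share the ring carbon that lies between that double bond and the carbonyl group.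

Geometries, harmonic frequencies and energies are all computed at B3LYP-D3(BJ)/def2-SVP in the gas phase; a reaction energy here is the product side's energy less the reactant side's, taken between the separate, relaxed molecules of the two sides; the class is one in which two molecules become one. This step has an electronic reaction energy of -75.0 kcal/mol; with zero-point energy it stands at -70.8 kcal/mol: a correction of +4.2 kcal/mol. Every vibration keeps some energy even at absolute zero, its zero-point energy; one molecule made from two has more vibrations than the two had together. For the 22,029 computed steps of whatever class in which two molecules become one, the largest with 28 non-hydrogen atoms, the median of the corrections is +4.5 kcal/mol and four in five fall between +3.4 kcal/mol and +5.6 kcal/mol; so a step of no known class is estimated by its electronic reaction energy plus 4.5 kcal/mol, with 1.1 kcal/mol as the margin. That margin comes from the classes counted, most of them cycloadditions, and holds less often outside them. +4.0 kcal/mol is the median correction of 76 counted steps of this one class; four in five of them lie from +3.5 kcal/mol to +5.2 kcal/mol; the step told here stands inside that range. For a further step of the class: add 4.0 kcal/mol to its electronic reaction energy to obtain the one with zero-point energy; margin 1.2 kcal/mol, that range's farthest reach from its median; both margins are on the correction between the two kinds of energy, neither on the level's own error. Worked on this step, the rule by the count of molecules gives -70.5 kcal/mol; computed: -70.8 kcal/mol; 0.3 kcal/mol apart, inside the count's margin of 1.1 kcal/mol. The class's rule on this step: -75.0 kcal/mol plus 4.0 kcal/mol gives -71.0 kcal/mol, 0.2 kcal/mol from the computed -70.8 kcal/mol, inside the class's margin of 1.2 kcal/mol; here the class's rule comes nearer.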